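`C/[CH:8]=[CH:1]\C.O=[C:3](O)[NH2:7]`

Look at the two structures with me, with nothing else to hand. The forecaster pictured a small closed loop of reacting atoms, passed in a single event with no stop on the way. What must happen is plain from the drawing. C1-C3 forms, C8-N7 forms, and C3-N7 breaks, so the amino group and the acid carbon end up on neighbouring carbons of what was the alkene. To keep the names straight: partner A is `[NH2:7][C:3](=O)O`, which bears C3 and N7, and partner B is `C/[CH:8]=[CH:1]\C`, which bears C1 and C8.

How did the forecaster get from there to a barrier? The forecaster reasoned that a cyclic arrangement this small would be geometrically awkward and poor in orbital overlap. It reasoned that the carbon-nitrogen bond to be cut would be costly to break, since the nitrogen lone pair was thought to be shared with the carbonyl group. The forecaster thought that the methyl, hydroxyl and carbonyl groups would give no electronic help. A very tall barrier was therefore expected.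

And the geometry? The forecaster argued that the acid carbon would be approached from a greater distance, since it was thought to be large and flanked by two oxygen-bearing groups. The nitrogen was expected to stand closer to its carbon, since the forecaster assumed that the old bond would already be stretched enough for nitrogen to reach across. The forecaster judged that making and breaking would both be advanced but none complete, and it thought that the reaction would be only mildly energy-releasing. The saddle point should then lie near the middle of the path.

Now to the calculation, and you start with geometry. The reacting atoms form a ring of four atoms at the saddle point. The optimised structure has C1-C3 measuring 1.85 Å at the transition state. On this carbon-carbon contact, the forecast of 2.20 Å for C1-C3 was 0.35 Å too long. What about the nitrogen end? There you find C8-N7 measuring 2.05 Å. The forecast of 2.00 Å for C8-N7 was 0.05 Å too short, which counts as a hit. But the guess that C8-N7 would be the shorter of the two forming bonds did not hold. The old bond is still there too, and C8-N7 at the transition state, 2.05 Å, is longer than C3-N7, 1.52 Å.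

How high is the climb? A word on conventions: barriers are counted from the separated molecules; unless something else is named they are given in electronic energy, in the gas phase, at ωB97M-V/def2-TZVP//B3LYP-D3(BJ)/def2-SVP. Across the functionals, the barrier in electronic energy above the separated molecules in the gas phase, always with the saddle point and the minima on both sides as optimised at B3LYP-D3(BJ)/def2-SVP, comes to 54.4 kcal/mol at B3LYP-D3(BJ)/def2-SVP, 59.2 kcal/mol at M06-2X/def2-TZVP and 58.0 kcal/mol at ωB97M-V/def2-TZVP. The value to keep in mind is a barrier of 58.0 kcal/mol in electronic energy above the separated molecules at ωB97M-V/def2-TZVP//B3LYP-D3(BJ)/def2-SVP in the gas phase. The blind forecast of 60.0 kcal/mol for the barrier in electronic energy above the separated molecules at ωB97M-V/def2-TZVP//B3LYP-D3(BJ)/def2-SVP in the gas phase was 2.0 kcal/mol too high, which counts as a hit.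

Where does that energy go? Split the two molecules apart in their saddle-point shapes, and the 40.9 kcal/mol of electronic energy to distort partner A, the 15.9 kcal/mol of electronic energy to distort partner B and the electronic interaction energy of -2.4 kcal/mol between them add up to the barrier of 54.4 kcal/mol in electronic energy above the separated molecules at B3LYP-D3(BJ)/def2-SVP in the gas phase.

Finally, how far along are the bonds? You need definitions for that: the bond orders are of Wiberg's kind, in the IAO basis and the charges are IAO charges, at B3LYP-D3(BJ)/def2-SVP. For the carbon-carbon bond, C1-C3 has made 56% of its change in bond order at the transition state. For the new bond to nitrogen, C8-N7 has made 39% of its change in bond order, and for the old one, C3-N7 has made 30% of its change in bond order. You can also ask for the mean: on average the three forming and breaking bonds stand at 41% of their change in bond order. As to where the saddle point lies on the path, the blind forecast that the transition state would be central holds: this is a central transition state.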